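The forecaster could see the structures of the reactants and products and the bonds that change, and it could see no number of the calculation. The reaction as drawn is `C1=C([C:2](=O)[O-:3])[C@H](C(F)(F)F)Oc2c(cc(cc21)Br)C.[CH2:8]([Br:5])C=C>>O=[C:2](C1[C@@H](Oc2c(cc(Br)cc2C)C=1)C(F)(F)F)[O:3][CH2:8]C=C.[Br-:5]`. The step is an SN2 attack on an alkyl halide by a carboxylate. The substrate carries its carboxylate on a ring alkene carbon, next to the ring carbon that bears the trifluoromethyl group. C2 is the carboxylate carbon and O3 its charged oxygen. The allyl bromide bears Br5 on the methylene carbon C8. O3-C8 forms and C8-Br5 breaks.

The forecaster reasoned that a carboxylate would be a fairly weak nucleophile, since its charge would be shared over two oxygens. It thought that conjugation with the ring alkene would weaken it further. The nearby trifluoromethyl group and aryl bromide were thought to do the same. The forecaster argued that an unshielded anion and a good leaving group would work the other way. It expected the neighbouring vinyl group to help as well, through overlap of its pi system with a partly vacant orbital at C8. The forecaster assumed that the bicyclic part would lie too remote from C8 to interfere. It reasoned that the barrier would also have to pay for breaking the contacts that hold the two partners together. The forecaster inferred one figure for the barrier from these effects. For the lengths, the forecaster reasoned that forming a neutral ester and bromide would release energy, since bromide would hold its charge better than the carboxylate. It thought the transition state would therefore come somewhat early. It expected C8-Br5 to be stretched there and O3-C8 to remain long compared with the ester.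

The geometries and energies were produced by OrbMol v2, which is a neural network potential. Gas-phase free energy (Grimme's treatment of low modes, 1 atm and 298 K) is meant, measured from the partners' complex, if nothing else is said. How high is the climb? The computation returns a barrier that comes to 15.1 kcal/mol, and the blind guess of 13.0 kcal/mol for the barrier proved 2.1 kcal/mol too low. The barrier comes from a single starting conformer.

GFN2-xTB gave the Wiberg bond orders and the charges. The computed geometry around C8 has an angle O3-C8-Br5 of 166° in the transition state. The bonds about O3 and C8 carry an O3-C8 bond order of 0.28 at the transition state, a C8-Br5 bond order of 0.48 and a C2-O3 bond order of 1.41. The allyl bromide has C8-Br5 measuring 1.98 Å at the path's start, against C8-Br5 measuring 2.50 Å at the transition state. The guess of 2.35 Å for C8-Br5 turned out 0.15 Å too short. The ester has O3-C8 of length 1.44 Å at the path's end, against O3-C8 measuring 2.05 Å in the transition structure, and the forecast of 2.00 Å for O3-C8 lay 0.05 Å too short. The potential mimics ωB97M-V in def2-TZVPD.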